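`C[C:9](=[O:5])[O:2][CH2:7][CH2:4]c1ccco1>>C[C:9]([OH:5])=[O:2].c1coc([CH:4]=[CH2:7])c1`

`C[C:9](=[O:5])[O:2][CH2:7][CH2:4]c1ncco1>>C[C:9]([OH:5])=[O:2].c1coc([CH:4]=[CH2:7])n1`

One class holds both reactions shown: taken from left to right as drawn, either one is an ester pyrolysis (syn elimination of an acid from a carboxylic or carbonic ester).

The single change between the two esters is one ring atom: beside the ring carbon that carries the side chain, the 2-furyl member has a ring carbon with its hydrogen, and the oxazol-2-yl member has a ring nitrogen. On the left-hand side of each reaction stands one molecule, an acetate ester with O2 on C7, C7 on C4 and the ring on C4. On the right-hand side stand two molecules: acetic acid, and the vinylfuran for the 2-furyl member or the vinyloxazole for the oxazol-2-yl member. The bond changes are shared by both members. H4-C4 breaks and H4-O5 forms. C7-O2 breaks, parting the acid from the two-carbon chain. C4-C7 rises to a double bond, which is the new vinyl group. O2-C9 rises to a double bond and C9-O5 drops to a single bond: O5 is the carbonyl oxygen of the ester and the hydroxyl oxygen of the acid, and O2 is the carbonyl oxygen of the acid. On both sides the changed ring is bonded directly to C4, an atom whose bonds change. The ring position that differs stands two bonds from C4.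

Which member has the lower, that is the more negative, reaction energy is said only for differences above 1.0 kcal/mol; the same structures, optimised at B3LYP-D3(BJ)/def2-SVP, are used for both kinds of energy, and the harmonic frequencies come from that level; one definition serves both members: right-hand side less left-hand side, taken between the separate, relaxed molecules of the two sides; the four reaction energies are computed at B3LYP-D3(BJ)/def2-SVP for the gas phase; free energy is meant at 298.15 K, with each molecule as an ideal gas at 1 atm; one molecule ends as two in both reactions: translation and rotation are gained at the cost of vibration, a gain of entropy that the free energy counts and the electronic energy does not. In electronic energy the 2-furyl member shows a reaction energy of 16.2 kcal/mol, the oxazol-2-yl member one of 17.4 kcal/mol; the 2-furyl member's reaction energy is the lower of the two, by 1.2 kcal/mol. In free energy the reaction energy of the 2-furyl member is 1.9 kcal/mol and that of the oxazol-2-yl member 2.8 kcal/mol; with a difference of 0.9 kcal/mol no lower member is named. The difference, the oxazol-2-yl member's reaction energy less the 2-furyl member's, is itself a reaction energy: that of a formal exchange, the oxazol-2-yl member's reaction run forwards and the 2-furyl member's run backwards. Between electronic energy and free energy the shifts in reaction energy are -14.3 kcal/mol for the 2-furyl member, -14.6 kcal/mol for the oxazol-2-yl member; that takes the difference from +1.2 kcal/mol to +0.9 kcal/mol: a change of 0.3 kcal/mol. From 168 reactions of this class 156 pairs were formed and counted: signs aside, the median is 14.8 kcal/mol for a reaction energy's shift and 0.5 kcal/mol for a difference's change, and 1.0 kcal/mol bounds the change in eight pairs out of ten; ranking is possible in electronic energy for 87 pairs: in free energy the ranking comes out the same in 72, opposite in none, too close to call in 15; this pair is part of that count. Looking ahead to the next pair of this class, the difference in free energy can be put equal to the one in electronic energy, a rule that is off by 1.0 kcal/mol or less eight times out of ten; the ranking is kept in 72 of 87 ranked pairs; single reaction energies are shifted at least twice as much, 14.8 kcal/mol against 0.5 kcal/mol in the median; agreement between the two settings is counted; the accuracy of the harmonic treatment is a separate matter. Held against that rule, this pair's difference changes by 0.3 kcal/mol, within the rule's 1.0 kcal/mol; the 2-furyl member lies lower in electronic energy, while in free energy no lower member can be named.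

How often such an estimate holds was counted on some computed cases of the class; for further cases it may hold less often.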